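Start with the groups. In `CC[N+:9](=[CH2:4])[O-:5]` the nitrogen N9 carries an ethyl group, the oxygen O5 and the methylene carbon C4, with a formal plus charge on N9 and a formal minus charge on O5. In `CC/[CH:8]=[N:2]/C` the carbon C8 carries an ethyl group and one hydrogen, and the nitrogen N2 carries a methyl group. The product as drawn is `CC[N:9]1[CH2:4][C@H:8](CC)[N:2](C)[O:5]1`. Reading across, C4-C8 and O5-N2 are the new bonds, so a ring of five atoms closes: N9, C4, C8, N2, O5. Each of C4-N9 and C8-N2 drops to a single bond.

The step drawn here, read from left to right, is a 1,3-dipolar cycloaddition of a nitrone to an imine. This way round is one of two ways in which these two partners could add; calculation alone does not settle which way such partners take in an experiment.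

What I want to pin down here is the height of the endo transition state. Which number do I write down for it? What happens to that number when the kind of energy changes? And where does the count start?

Convention for what comes: here the level is ωB97M-V/def2-TZVP//B3LYP-D3(BJ)/def2-SVP in the gas phase, energies are told in electronic energy and a barrier is measured from the separated molecules, save where something else is named. For the bare electronic energy, the calculation finds a barrier that comes to 23.5 kcal/mol above the separated molecules, in electronic energy at ωB97M-V/def2-TZVP//B3LYP-D3(BJ)/def2-SVP in the gas phase.

Now go through the kinds of energy one at a time. Zero-point energy is the vibrational energy that a molecule keeps even at absolute zero. With it in the count, the step carries a barrier that comes to 25.0 kcal/mol above the separated molecules, in electronic energy with zero-point energy at ωB97M-V/def2-TZVP//B3LYP-D3(BJ)/def2-SVP in the gas phase. Next comes enthalpy, with a barrier that comes to 24.4 kcal/mol above the separated molecules, in enthalpy at ωB97M-V/def2-TZVP//B3LYP-D3(BJ)/def2-SVP in the gas phase. The barrier, counted from the separated molecules, moves by 0.9 kcal/mol when enthalpy takes the place of electronic energy at B3LYP-D3(BJ)/def2-SVP in the gas phase: the two values count as about the same.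

Free energy is the next kind to look at. The harmonic treatment shows a barrier that comes to 37.8 kcal/mol above the separated molecules, in free energy (harmonic, 1 atm) at ωB97M-V/def2-TZVP//B3LYP-D3(BJ)/def2-SVP in the gas phase. Treating the low modes after Grimme, the computed step has a barrier that comes to 38.3 kcal/mol above the separated molecules, in free energy (low modes after Grimme, 1 atm) at ωB97M-V/def2-TZVP//B3LYP-D3(BJ)/def2-SVP in the gas phase.

The standard state is the remaining thing to vary. The Grimme treatment then comes with a barrier that comes to 36.4 kcal/mol above the separated molecules, in free energy (low modes after Grimme, 1 M) at ωB97M-V/def2-TZVP//B3LYP-D3(BJ)/def2-SVP in the gas phase. The harmonic treatment comes with a barrier that comes to 35.9 kcal/mol above the separated molecules, in free energy (harmonic, 1 M) at ωB97M-V/def2-TZVP//B3LYP-D3(BJ)/def2-SVP in the gas phase.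

So far every count began at the separated molecules. The two partners also form a complex, and that minimum at the reactant end of the path is a starting point of its own. Counted from there, the step has a barrier that comes to 28.3 kcal/mol above the complex of the two partners, in electronic energy at ωB97M-V/def2-TZVP//B3LYP-D3(BJ)/def2-SVP in the gas phase. The same start, with the Grimme treatment, gives a barrier that comes to 31.2 kcal/mol above the complex of the two partners, in free energy (low modes after Grimme, 1 atm) at ωB97M-V/def2-TZVP//B3LYP-D3(BJ)/def2-SVP in the gas phase.

How far apart do the two zeros lie? Counted from the complex of the two partners the barrier in electronic energy at B3LYP-D3(BJ)/def2-SVP in the gas phase is 7.2 kcal/mol higher than counted from the separated molecules. The depth of the complex is no sharp number here: in a double-zeta basis close partners borrow each other's basis functions, and that lowers both the complex and the transition state by a few kcal/mol against the separated molecules.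

Where does the step lead? The path has a reaction energy that comes to 10.6 kcal/mol between the minima at the two ends of the path, in electronic energy at B3LYP-D3(BJ)/def2-SVP in the gas phase. The path also has a reaction energy that comes to 5.0 kcal/mol between the minima at the two ends of the path, in electronic energy at ωB97M-V/def2-TZVP//B3LYP-D3(BJ)/def2-SVP in the gas phase.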